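`[cH:8]1[cH:10][cH:6][n:3][n:2][cH:1]1.CC[C:11](C(=O)OC)=[CH2:4]>>CC[C@@:11]1(C(=O)OC)[C@@H:1]2[CH:8]=[CH:10][C@@H:6]([N:3]=[N:2]2)[CH2:4]1`

`[cH:8]1[cH:10][cH:6][n:3][n:2][cH:1]1.COC(=O)[C:11](OC(C)=O)=[CH2:4]>>COC(=O)[C@@:11]1(OC(C)=O)[C@H:1]2[CH:8]=[CH:10][C@H:6]([N:3]=[N:2]2)[CH2:4]1`

One class holds both reactions shown: taken from left to right as drawn, either one is a Diels-Alder reaction of an azine with an alkene or allene.

The ethyl member and the acetoxy member share one left-hand partner, the six-membered ring of C1, N2, N3, C6, C10 and C8, with its two nitrogen atoms adjacent. The second partner in each is an alkene whose double bond joins the methylene carbon C4 to C11, with a methyl ester group on C11. On the right-hand side of each stands one molecule, a bridged bicycle: C1 and C6 are the bridgeheads, and three two-atom bridges link them, namely N3-N2, C8-C10 and C4-C11.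

The right-hand side has two bonds that the left-hand side lacks: C6-C4 forms and C1-C11 forms. No link between two atoms is gone as drawn. C4-C11 drops to a single bond. In the ring of the left-hand side, C8-C10 rises to a double bond and N3-N2 rises to a double bond, while C6-N3, N2-C1, C10-C6 and C8-C1 drop to single bonds.

The one group that is changed is the second substituent on C11: an ethyl group in the ethyl member, and an acetoxy group, joined through its oxygen atom, in the acetoxy member. On the left-hand side it sits on C11, an atom of the double bond, next to C4. On the right-hand side it sits on the same atom, now a ring carbon and one end of a new bond. C4 and C1 are the ring neighbours of C11 there, and C6 stands two bonds away.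

For both members the reaction energy is taken between the separate, relaxed molecules of the two sides, right-hand side less left-hand side; gas phase and electronic energy are common to the four reaction energies; at neither level is a structure relaxed again: reactants and products stand as optimised at B3LYP-D3(BJ)/def2-SVP; a difference of 1.0 kcal/mol or less is too close to call; above that, the lower reaction energy is the more negative or less positive one.

The ethyl member has a reaction energy of -7.1 kcal/mol at B3LYP-D3(BJ)/def2-SVP, the acetoxy member one of -8.8 kcal/mol, so that the acetoxy member lies 1.7 kcal/mol lower.

For the reaction energy at ωB97M-V/def2-TZVP the calculation returns -12.1 kcal/mol for the ethyl member and -13.6 kcal/mol for the acetoxy member: a difference of 1.5 kcal/mol, and the acetoxy member lies lower.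

On paper, the acetoxy member's reaction forwards and the ethyl member's backwards add up to an exchange, whose energy is the acetoxy member's reaction energy less the ethyl member's.

As the level changes, the ethyl member's reaction energy shifts by -5.0 kcal/mol, the acetoxy member's by -4.8 kcal/mol; the difference reads -1.7 kcal/mol at B3LYP-D3(BJ)/def2-SVP and -1.5 kcal/mol at ωB97M-V/def2-TZVP and so changes by 0.2 kcal/mol.

The count for this class covers 319 pairs built from 277 reactions: one reaction energy shifts by 3.7 kcal/mol and a pair's difference by 0.6 kcal/mol (median sizes); in eight pairs out of ten the difference changes by 1.2 kcal/mol at most; 233 pairs can be ranked at B3LYP-D3(BJ)/def2-SVP, and at ωB97M-V/def2-TZVP the ranking is unchanged in 198, reversed in 1 and lost, as too close, in 34; the pairs counted for the class include this pair.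

If a further pair from the class is to be judged, estimate the difference at ωB97M-V/def2-TZVP by the one at B3LYP-D3(BJ)/def2-SVP; eight times out of ten the two lie within 1.2 kcal/mol; of the 233 ranked pairs the ranking survives in 198; a difference changes by 0.6 kcal/mol in the median, a reaction energy on its own shifts by 3.7 kcal/mol: at least twice as much; agreement between the two settings is counted; the accuracy of either level is a separate matter.

The rule, applied to this pair, misses by 0.2 kcal/mol, within the 1.2 kcal/mol allowed; the ranking is the same both times: the acetoxy member lies lower at B3LYP-D3(BJ)/def2-SVP and at ωB97M-V/def2-TZVP.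

How often such an estimate holds was counted on some computed cases of the class; for further cases it may hold less often.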